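A: Begin at the reactant end, with every bond as drawn. The molecule is `C[CH:6]([N:5]=O)[CH:3](C)[CH2:2]N`. The nitroso nitrogen N5 sits on C6, C6 is bonded to C3, and C3 carries the aminomethyl carbon C2.

B: And the products?

A: `C/[CH:6]=[CH:3]/C` and `N[CH2:2][N:5]=O`. The whole change is `C[CH:6]([N:5]=O)[CH:3](C)[CH2:2]N>>C/[CH:6]=[CH:3]/C.N[CH2:2][N:5]=O`. C2-N5 forms. C3-C2 breaks, and so does C6-N5. C6-C3 rises to a double bond.

B: Then C2, C3, C6 and N5 are the reacting atoms, and they close a ring of four atoms at the transition state. N5 trades one carbon for another, and the butene is what remains. What is open?

A: Three things. Where on the path does the transition state lie? How high is it? Do the bonds change at once, or in sequence?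

B: We need conventions for that.

A: For the bonds, by bond order is meant the Wiberg bond order in the IAO basis. For the energies, unless something else is named, an energy here is an electronic energy at B3LYP-D3(BJ)/def2-SVP in the gas phase, and a barrier is counted from the minimum at the reactant end of the path.

B: Take a point at the start of the stretch. What do the three bonds around C2 and N5 look like there?

A: 1% into the stretch of the path in which the bonds change, the electronic energy at B3LYP-D3(BJ)/def2-SVP in the gas phase stands at 22.3 kcal/mol above the minimum at the reactant end of the path; C2-N5 is 2.48 Å long (bond order 0.03), C3-C2 is 1.78 Å long (0.87), C6-N5 is 1.48 Å long (0.96).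

B: Next I want the top of the profile. Where is it?

A: In the calculation, the transition state lies at 47% of the stretch of the path in which the bonds change. There the four-atom ring looks like this: 47% into the stretch of the path in which the bonds change, the electronic energy at B3LYP-D3(BJ)/def2-SVP in the gas phase stands at 53.1 kcal/mol above the minimum at the reactant end of the path; C2-N5 is 2.14 Å long (bond order 0.36), C3-C2 is 2.58 Å long (0.21), C6-N5 is 1.61 Å long (0.77).

B: Which of the three bonds has come furthest at that geometry?

A: At the transition state, C2-N5 is less advanced than C3-C2, and at the transition state, C3-C2 is further along than C6-N5.

B: Is that a matter of the saddle point alone, or of the whole path?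

A: Of the path too: along the path C2-N5 lags behind C3-C2, and along the path C3-C2 changes before C6-N5.

B: Can you put positions on that?

A: Yes. C3-C2 reaches half of its change at 29% of the stretch of the path in which the bonds change. For the new bond, C2-N5 reaches half of its change at 55% of that stretch. For the bond from N5 to its old carbon, C6-N5 reaches half of its change at 73% of that stretch.

B: Does an intermediate appear anywhere between these events?

A: The computed profile answers that: the path runs in one stage.

B: Then look beyond the top. How does N5 stand between its two carbons on the product side?

A: 74% into the stretch of the path in which the bonds change, the electronic energy at B3LYP-D3(BJ)/def2-SVP in the gas phase stands at 43.8 kcal/mol above the minimum at the reactant end of the path; C2-N5 is 1.75 Å long (bond order 0.72), C3-C2 is 2.81 Å long (0.03), C6-N5 is 1.84 Å long (0.47).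

B: That leaves the height. What is the climb from the reactant minimum?

A: The path's own geometry level yields a barrier in electronic energy above the minimum at the reactant end of the path at B3LYP-D3(BJ)/def2-SVP in the gas phase that comes to 53.1 kcal/mol.

B: And with a second functional on the same geometries?

A: The single-point energies give a barrier in electronic energy above the minimum at the reactant end of the path at ωB97M-V/def2-TZVP//B3LYP-D3(BJ)/def2-SVP in the gas phase that comes to 65.6 kcal/mol.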